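What the forecaster could see was the drawn reaction `C[C:7](C)([CH:4]=O)[C@@H:9](O)[CH:5]=O>>C[C:7](C)=[CH:9]O.O=[CH:4][CH:5]=O`, the list of bonds that change, and the method and medium of the calculation to come. What it could not see was any computed energy, length or bond order. The reactant `C[C:7](C)([CH:4]=O)[C@@H:9](O)[CH:5]=O` carries two formyl groups, one on the quaternary carbon C7, which also bears two methyl groups, and one on the neighbouring carbinol carbon C9. In the step under discussion C7-C4 breaks and C9-C5 breaks, while C4-C5 forms between the two formyl carbons. The fragments are `C[C:7](C)=[CH:9]O` and `O=[CH:4][CH:5]=O`. The drawn structures also show that C7-C9 rises to a double bond. The reacting atoms C7, C4, C5 and C9 form a ring of four atoms at the transition state.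

From these structures the forecaster reasoned that four electrons would be redistributed around this ring. It reasoned that a cyclic shift of this kind should be electronically disfavoured, so that the barrier should be high. The forecaster thought that the methyl groups on C7 and the hydroxyl group on C9 would assist the developing double bond only slightly. It thought that the two formyl groups would find no relief in being joined through their carbonyl carbons. For the geometry, the forecaster pictured C4-C5 as advanced but incomplete at the saddle point. It pictured C9-C5 as stretched clearly beyond a normal single bond yet not severed. The forecaster judged that bond making and bond breaking would be roughly midway, so it expected a central transition state.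

The calculation locates a saddle point with a single imaginary frequency of 661i cm-1, and the path runs in one stage. The geometry may be taken bond by bond. For the new bond between the formyl carbons, the optimised structure has C4-C5 measuring 1.79 Å at the transition state, against C4-C5 measuring 1.52 Å at the product end of the path. The blind forecast of 1.95 Å for C4-C5 at the transition state came out 0.16 Å too long. The bond from C9 to its formyl carbon starts with C9-C5 measuring 1.52 Å at the reactant end of the path, and the saddle point shows C9-C5 measuring 1.62 Å at the transition state. On this second distance, the forecast of 2.15 Å for C9-C5 came out 0.53 Å too long. The third bond of the set, for which no length was put forward, completes the geometry: C9-C5 at the transition state, 1.62 Å, is shorter than C7-C4, 2.26 Å.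

How far each bond has come is a separate question from its length, and a convention is needed to answer it: by bond order is meant the Wiberg bond order in the IAO basis, by charge the IAO charge, at B3LYP-D3(BJ)/def2-SVP. By that measure C4-C5 has covered 61% of the way to its product bond order at the transition state, whereas C9-C5 has covered 21% of the way to its product bond order. For the bond at the quaternary carbon, C7-C4 has covered 80% of the way to its product bond order. The sequence along the path is stated only for pairs that include C9-C5: along the path C4-C5 changes before C9-C5, and along the path C9-C5 lags behind C7-C4. Averaged over the set, the three forming and breaking bonds have made 54% of their change in bond order on average at the transition state. Regarding the position of the saddle point, the blind forecast that the transition state would be central holds: the saddle point is central.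

There remains the energy. Throughout, energies are given in electronic energy at ωB97M-V/def2-TZVP//B3LYP-D3(BJ)/def2-SVP in the gas phase, unless something else is named, and a barrier is counted from the minimum at the reactant end of the path. The products lie at a reaction energy in electronic energy between the minima at the two ends of the path at ωB97M-V/def2-TZVP//B3LYP-D3(BJ)/def2-SVP in the gas phase that comes to 25.8 kcal/mol. The climb to the four-membered saddle point amounts to a 68.8 kcal/mol barrier in electronic energy above the minimum at the reactant end of the path at ωB97M-V/def2-TZVP//B3LYP-D3(BJ)/def2-SVP in the gas phase. The blind forecast of 58.0 kcal/mol for the barrier in electronic energy above the minimum at the reactant end of the path at ωB97M-V/def2-TZVP//B3LYP-D3(BJ)/def2-SVP in the gas phase came out 10.8 kcal/mol too low.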